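Bonds to make and break, by atom label, straight from the drawing: `C[C:2](=[CH2:5])[C:9](C1CCC1)=[N+:8]=[N-:4]>>C[C:2]1=[C:9](C2CCC2)[N:8]=[N:4][CH2:5]1`. As drawn, from left to right, this step is a 1,5-electrocyclisation of a vinyldiazo compound to a 3H-pyrazole. C5-N4 is the one new bond, and it joins the methylene carbon C5 to the terminal nitrogen N4. On the left stands a single molecule: the diazo carbon C9 is attached to C2, the inner carbon of an alkene whose outer end is C5. The diazo unit runs from C9 through N8 to N4, with the formal plus charge on N8 and the formal minus charge on N4. As for bonds that are gone, the drawing has none: each link on the left is still there on the right. Other bonds change their order while their atoms stay joined. C5-C2 drops to a single bond. C2-C9 rises to a double bond. C9-N8 drops to a single bond. On the right stands a single neutral molecule, a five-membered ring of three carbons and two adjacent nitrogens, with both formal charges gone. As for the reacting carbons, C2 bears a methyl group, C9 bears a cyclobutyl group, and C5 carries two hydrogens. For both reaction energies the reactant side's energy is taken off the product side's: a difference between the reactant and the product, each at its lowest located minimum; in this class one molecule becomes another; geometries, harmonic frequencies and energies are all computed at B3LYP-D3(BJ)/def2-SVP in the gas phase; each species counts as an ideal gas at 1 atm, 298.15 K. This step's reaction energy is -9.9 kcal/mol in electronic energy and -8.2 kcal/mol in free energy: a correction of +1.7 kcal/mol. The number of molecules stays the same, so translation and nearly all rotation carry over: the entropy term alone comes to +1.2 kcal/mol; zero-point energy and thermal enthalpy make up the other +0.5 kcal/mol of the correction. Leaving the class aside and counting all 14,077 computed steps in which one molecule becomes another, none larger than 26 non-hydrogen atoms, the median correction is 0.0 kcal/mol, four in five from -1.7 kcal/mol to +2.8 kcal/mol; a step of an unknown class can go by its electronic reaction energy alone, give or take 2.8 kcal/mol. For the 97 steps counted in this class alone the correction has a median of +1.8 kcal/mol and spans +1.0 kcal/mol to +2.4 kcal/mol in four cases of five; this step's own correction lies inside that range. On a further step of the class the estimate of the reaction energy in free energy is its electronic reaction energy plus 1.8 kcal/mol, give or take 0.8 kcal/mol (how far that range reaches from its median); neither margin says how accurate a reaction energy is at this level: each measures the spread of the correction. Worked on this step, the rule by the count of molecules keeps -9.9 kcal/mol; computed: -8.2 kcal/mol; 1.7 kcal/mol apart, inside the count's margin of 2.8 kcal/mol. The class's rule yields -9.9 kcal/mol plus 1.8 kcal/mol, that is -8.1 kcal/mol, and leaves 0.1 kcal/mol to the computed -8.2 kcal/mol: inside the class's margin of 0.8 kcal/mol; on this step the class's rule is the closer of the two.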